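In the reactant `[CH2:5]=[C:1]([CH2:8][O:9][C:4](=[NH:7])C(F)(F)F)[Si](C)(C)C`, C1 carries the trimethylsilyl group and stands between two methylene ends, C5 and C8. C1 is double-bonded to C5, while C8 carries the oxygen O9. O9 is joined to C4, which bears the trifluoromethyl group and is double-bonded to N7, and N7 has one hydrogen.

What must change on the way to the product `[CH2:8]=[C:1]([CH2:5][NH:7][C:4](=[O:9])C(F)(F)F)[Si](C)(C)C`? N7-C5 forms and O9-C8 breaks. C4-O9 rises to a double bond and N7-C4 drops to a single bond. C8-C1 rises to a double bond and C1-C5 drops to a single bond. The trimethylsilyl group stays on C1 and the trifluoromethyl group stays on C4. All of this happens in one step, and at its saddle point the reacting atoms N7, C4, O9, C8, C1 and C5 form a ring of six atoms, a chair.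

How high does this saddle point stand, and is there one number for it? Throughout this text, the level is ωB97M-V/def2-TZVP//B3LYP-D3(BJ)/def2-SVP in the gas phase and the energies are given in electronic energy, unless something else is named; a barrier is counted from the reactant at its lowest located minimum. For this rearrangement the calculation finds a barrier in electronic energy above the reactant at its lowest located minimum at ωB97M-V/def2-TZVP//B3LYP-D3(BJ)/def2-SVP in the gas phase that comes to 33.6 kcal/mol.

Does that number stay the same when the structures are kept and only the method for the energy is exchanged? Side by side, the barrier in electronic energy above the reactant at its lowest located minimum in the gas phase, always with the saddle point and the minima on both sides as optimised at B3LYP-D3(BJ)/def2-SVP, comes to 29.5 kcal/mol at B3LYP-D3(BJ)/def2-SVP, 36.5 kcal/mol at M06-2X/6-31G(d), 35.5 kcal/mol at M06-2X/def2-TZVP, 31.2 kcal/mol at PBE0-D3(BJ)/def2-TZVP and 33.6 kcal/mol at ωB97M-V/def2-TZVP.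

How far do the other levels stand from the level on which the structures were optimised? In electronic energy in the gas phase, the change from B3LYP-D3(BJ)/def2-SVP to M06-2X/6-31G(d)//B3LYP-D3(BJ)/def2-SVP raises the barrier, counted from the reactant at its lowest located minimum, by 7.0 kcal/mol. Next, in electronic energy in the gas phase, the change from B3LYP-D3(BJ)/def2-SVP to M06-2X/def2-TZVP//B3LYP-D3(BJ)/def2-SVP raises the barrier, counted from the reactant at its lowest located minimum, by 5.9 kcal/mol. Last, in electronic energy in the gas phase, the change from B3LYP-D3(BJ)/def2-SVP to PBE0-D3(BJ)/def2-TZVP//B3LYP-D3(BJ)/def2-SVP raises the barrier, counted from the reactant at its lowest located minimum, by 1.6 kcal/mol.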